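I begin with the molecule as drawn: `[H]/N=C(/C)C(N)C(C)O`. With labels on the atoms that matter it reads `[H]/N=[C:1](/C)[CH:5](N)[CH:6](C)[OH:2]`. I read it from the left. C1 is the imine carbon. It holds a double bond to nitrogen, a methyl group and a single bond to C5. C5 is a saturated carbon with an amino group. Its other carbon neighbour is C6. C6 holds a methyl group and the hydroxyl oxygen, O2. The atoms I care about are C1, C5, C6 and O2, four in a row. C1 and O2 are the outer atoms of that row, and in this drawing they are not bonded.

What does the opening step change? In step 1 C1-O2 forms and C5-C1 and C6-O2 break. I commit to that and draw the result. The hydroxyl group is now on the imine carbon. C5 and C6 have each given up one single bond. C5-C6 rises to a double bond. That leaves two molecules, `C/[CH:6]=[CH:5]/N` and `[H]/N=[C:1](/C)[OH:2]`. In the alkene, C6 has its methyl group, C5 has its amino group, and a double bond joins the two carbons. In the other molecule, C1 keeps its imine nitrogen and its methyl group and has O2 where C5 was. Neither drawing holds a ring.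

Now the picture between the two sides. At the saddle point the reacting atoms form a ring of four atoms: C1, C5, C6 and O2. How far has each bond come there? I need a yardstick for that. Charges are IAO charges and bond orders are Wiberg bond orders in the IAO basis, at B3LYP-D3(BJ)/def2-SVP on the data set's geometries. The optimised geometry has C1-O2 at 1.69 Å and C5-C1 at 1.81 Å and C6-O2 at 1.97 Å at the saddle point of step 1. For the new bond I find a C1-O2 bond order of 0.58. The two breaking bonds show a C5-C1 bond order of 0.59 and a C6-O2 bond order of 0.38. Between the two carbons of the alkene there is a C5-C6 bond order of 1.22.

How high does this saddle point stand? I want the convention on the page ahead of any energy. At B3LYP-D3/TZVP in the gas phase, all energies are electronic energies, without zero-point or thermal corrections; a barrier counts from the side before its step, each molecule optimised on its own. Bond orders and charges are ours, at B3LYP-D3(BJ)/def2-SVP on the RGD1 data set's geometries; the energies, at B3LYP-D3/TZVP, are the set's own; it tied each saddle point to its reaction by a trained classifier and reports no path followed from any of them at a DFT level. The calculation gives a barrier of 72.2 kcal/mol for step 1. Between the two sides of the step stands a reaction energy of 5.1 kcal/mol for step 1. For the way back there is a reverse barrier of 67.1 kcal/mol for step 1.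

Now the second step. I want to carry my labels into it, and I must say what that is worth. Our convention, and no finding, settles which of several like atoms carries a label into the next step; apart from that an atom keeps its label through the whole chain.

The reactant side is the pair I just drew, with labels `C/[CH:6]=[CH:5]/N` and `[H]/N=[C:1](/C)[OH:2]`. In step 2 C1-C6 and O2-C5 form and C1-O2 breaks. I read that against the pair. On the reactant side C1 holds the hydroxyl oxygen. In the product it holds a carbon in that place, and that carbon is C6, the one with the methyl group. O2 is bonded to C5 in the product, the carbon with the amino group. C5-C6 drops to a single bond. Two molecules have become one: `[H]/N=C(/C)[C@@H](C)[C@H](N)O`, with labels `[H]/N=[C:1](/C)[C@@H:6](C)[C@H:5](N)[OH:2]`. I check the drawing atom by atom. C1 has its imine nitrogen, its methyl group and C6. C6 has a methyl group and is bonded to C5. C5 carries both the amino group and the hydroxyl group. Two stereocentres are drawn, one at C6 and one at C5. From the first structure to the last, by the labels: C1-C6 and O2-C5 are there at the end and were not at the start; C5-C1 and C6-O2 were there at the start and are not at the end; C1-O2 forms and breaks again on the way.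

Back to the saddle point of this step. Here too the reacting atoms form a ring of four atoms: C1, O2, C5 and C6. How far have these bonds come? The distances come out as C1-C6 at 1.65 Å and O2-C5 at 2.18 Å and C1-O2 at 1.66 Å at the saddle point of step 2. The two forming bonds show a C1-C6 bond order of 0.78 and an O2-C5 bond order of 0.21. The breaking bond has a C1-O2 bond order of 0.60, and the two alkene carbons share a C5-C6 bond order of 1.10.

How high is this one? I find a barrier of 52.5 kcal/mol for step 2. The energy balance of the step is a reaction energy of -10.4 kcal/mol for step 2. The way back has a reverse barrier of 62.9 kcal/mol for step 2.

Both steps are told. Now I lay them end to end. We have joined these steps, which the data set holds as separate entries: one entry's product side is the next entry's reactant side, and its energies in the two entries agree within 0.05 kcal/mol. The numbers do not say that a molecule would take this road. On the barriers: step 1 has the largest barrier, 72.2 kcal/mol, which is also the largest rise to any later saddle point: judged by electronic energy, it is the slowest step of this chain. I place the second saddle point on the common scale: the products of step 1 lie 5.1 kcal/mol above the starting molecule; step 2's barrier is 52.5 kcal/mol; so its saddle point lies 57.6 kcal/mol above the starting molecule. For the last structure: this chain ends 5.3 kcal/mol below the starting molecule. And for the top of the profile: no point of this chain lies higher than the saddle point of step 1, 72.2 kcal/mol above the starting molecule.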